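The forecaster had the drawn step in front of it, `N#CC[N:8]=[N+:1]=[N-:7].COc1ccccc1C[C:5]#[CH:4]>>COc1ccccc1C[c:5]1[n:8](CC#N)[n:1][n:7][cH:4]1`. What it lacked was any number from the calculation: energies, lengths and bond orders were all out of sight. A chemist looking over its shoulder starts from the same drawing.

The step drawn here, read from left to right, is a 1,3-dipolar cycloaddition of an azide to an alkyne.

Partner A is `N#CC[N:8]=[N+:1]=[N-:7]`, which bears N1, N7 and N8, and partner B is `[CH:4]#[C:5]Cc1ccccc1OC`, which bears C4 and C5.

Reading the drawing, N8 carries the cyanomethyl group and N7 is the open end of the azide. C4 is the terminal alkyne carbon with its hydrogen, and C5 carries the methylene that leads to the methoxyphenyl ring. Two bonds must form, N8-C5 and N7-C4, and the three azide nitrogens and the two alkyne carbons close a ring of five atoms.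

From these structures the forecaster reasoned that very little would help the step along. It reasoned that the alkyne would be an unactivated terminal one. The forecaster thought the methylene would insulate the triple bond from the methoxyphenyl ring, and it reasoned that the ring would be too remote to matter. The forecaster argued that the cyanomethyl group on N8 would help the azide only a little. The forecaster concluded that the step would be slow at room temperature and would need heating. It expected that a new bond between two substituted atoms at N8-C5 would push the barrier toward the top of its range.

For the two new bonds, the forecaster mistook N7 for the more nucleophilic end, which in an azide is the substituted nitrogen, here N8, and reasoned that N7 would bond to the terminal carbon C4. That bond should be the shorter one, and N8-C5 should be the longer one. Bond counting would make the step about even in energy while the finished ring would pay a lot back, and the forecaster concluded that the transition state would be central.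

Turning to the calculation, the path runs in one stage. The level is ωB97M-V/def2-TZVP//B3LYP-D3(BJ)/def2-SVP in the gas phase, the energies are given in electronic energy and a barrier is counted from the complex of the two partners, unless something else is named.

For the climb to the saddle point, the calculation gives a 22.6 kcal/mol barrier at ωB97M-V/def2-TZVP//B3LYP-D3(BJ)/def2-SVP in the gas phase, in electronic energy, above the complex of the two partners. The blind forecast of 27.5 kcal/mol for the barrier in electronic energy above the complex of the two partners at ωB97M-V/def2-TZVP//B3LYP-D3(BJ)/def2-SVP in the gas phase came out 4.9 kcal/mol too high.

Over the whole step from end to end, the computed figure is a -70.2 kcal/mol reaction energy at ωB97M-V/def2-TZVP//B3LYP-D3(BJ)/def2-SVP in the gas phase, in electronic energy, between the minima at the two ends of the path.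

Next comes the geometry of the saddle point, bond by bond. At the substituted alkyne carbon, the optimised structure has an N8-C5 distance of 2.24 Å at the transition state. The forecast of 2.32 Å for N8-C5 came out 0.08 Å too long, which counts as a hit.

At the terminal carbon, the structure shows an N7-C4 distance of 2.13 Å. The forecast of 2.18 Å for N7-C4 came out 0.05 Å too long, which counts as a hit.

Setting the two side by side, N7-C4 at the transition state, 2.13 Å, is shorter than N8-C5, 2.24 Å. In the finished ring the same two bonds stand at an N8-C5 distance of 1.37 Å at the product end of the path and an N7-C4 distance of 1.36 Å.

Distances are one way to read a bond, and the electrons are another. Bond orders are Wiberg bond orders in the IAO basis and charges are IAO charges, at B3LYP-D3(BJ)/def2-SVP.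

The new bonds at the saddle point carry an N8-C5 bond order of 0.24 at the transition state and an N7-C4 bond order of 0.32. The bonds of the azide and the alkyne stand at an N8-N1 bond order of 1.44, an N1-N7 bond order of 2.11 and a C5-C4 bond order of 2.53.

Between the two molecules, partner A has taken up 0.08 e of charge at the transition state, and partner B has given up 0.08 e of charge at the transition state.

How far have the new bonds come? N8-C5 has covered 19% of the way to its product bond order at the transition state, and N7-C4 has covered 24% of the way to its product bond order. On average the two forming bonds stand at 22% of their change in bond order. The blind forecast that the transition state would be central does not hold: the saddle point is early.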